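`C=C[C:1]#[N+:8][O-:2].CO[C:9]1=[CH:6]CCC1=O`

Let us start at the board with the bonds. C1-C6 forms and O2-C9 forms, and these are the two new bonds of the step. Around them, C1-N8 drops to a double bond and C6-C9 drops to a single bond. The partners are `C=C[C:1]#[N+:8][O-:2]`, with its formal charges on N8 and O2, and `CO[C:9]1=[CH:6]CCC1=O`, where C9 bears the methoxy group and sits next to the ring carbonyl. What we draw on the right is `C=C[C:1]1=[N:8][O:2][C@@:9]2(OC)C(=O)CC[C@@H:6]12`: a new ring through C1, N8, O2, C9 and C6, sharing the C6-C9 edge with the carbocycle. At the saddle point the reacting atoms form a ring of five atoms.

Now we ask: how high is the barrier? And what do we mean when we say the barrier, given that one saddle point can carry several numbers? We fix a convention before anything goes on the board: what follows is electronic energy at ωB97M-V/def2-TZVP on geometries from B3LYP-D3(BJ)/def2-SVP in the gas phase wherever nothing else is named, with each barrier counted from the separated molecules.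

In that convention the calculation gives an 11.5 kcal/mol barrier in electronic energy above the separated molecules at ωB97M-V/def2-TZVP//B3LYP-D3(BJ)/def2-SVP in the gas phase. This is the bare number, and we walk on from it one correction at a time.

What does the zero-point energy do? Here going from electronic energy to electronic energy with zero-point energy at B3LYP-D3(BJ)/def2-SVP in the gas phase moves the barrier, counted from the separated molecules, by 0.8 kcal/mol, which counts as about the same. Next the thermal terms, where going from electronic energy to enthalpy at B3LYP-D3(BJ)/def2-SVP in the gas phase moves the barrier, counted from the separated molecules, by 0.4 kcal/mol, which counts as about the same. On the board this step of the ladder stands as an 11.9 kcal/mol barrier in enthalpy above the separated molecules at ωB97M-V/def2-TZVP//B3LYP-D3(BJ)/def2-SVP in the gas phase.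

Then comes the free energy, and we look at how the picture changes with it. The computed frequencies tell us that going from electronic energy to free energy (harmonic, 1 atm) at B3LYP-D3(BJ)/def2-SVP in the gas phase raises the barrier, counted from the separated molecules, by 13.9 kcal/mol. For the saddle point we now write a 25.3 kcal/mol barrier in free energy (harmonic, 1 atm) above the separated molecules at ωB97M-V/def2-TZVP//B3LYP-D3(BJ)/def2-SVP in the gas phase.

How do the low modes enter? With the other treatment of them we find a 25.7 kcal/mol barrier in free energy (low modes after Grimme, 1 atm) above the separated molecules at ωB97M-V/def2-TZVP//B3LYP-D3(BJ)/def2-SVP in the gas phase.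

One choice is left, the standard state. The standard state of a free energy for dissolved species is a reference concentration of one mole per litre for every solute, in place of the reference pressure used for a gas. Keeping the harmonic treatment, we obtain a 23.4 kcal/mol barrier in free energy (harmonic, 1 M) above the separated molecules at ωB97M-V/def2-TZVP//B3LYP-D3(BJ)/def2-SVP in the gas phase. With the treatment of the low modes changed as well, the last line on the board is a 23.8 kcal/mol barrier in free energy (low modes after Grimme, 1 M) above the separated molecules at ωB97M-V/def2-TZVP//B3LYP-D3(BJ)/def2-SVP in the gas phase.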